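A: Which hydrogen goes to the oxygen of `CO[CH2:2][C:4]1([Se@@:7](C)=[O:6])CCCC[CH2:5]1` when selenium leaves its carbon?

B: Read me the molecule before we answer that.

A: It has a six-membered carbon ring. One ring carbon, C4, carries two substituents: a methoxymethyl group and a selenium atom, Se7. That selenium bears a methyl group and a doubly bonded oxygen, O6.

B: Which neighbours of C4 carry hydrogens?

A: There are the two ring methylene carbons and the methylene carbon of the methoxymethyl group. The calculation follows one path for a ring hydrogen and one for a side-chain hydrogen.

B: Take the ring hydrogen.

A: Path 2 is drawn as `COC[C:4]1([Se@@:7](C)=[O:6])CCCC[CH2:5]1>>COC[C:4]1=[CH:5]CCCC1.C[Se:7][OH:6]`. H5-O6 forms, H5-C5 breaks and C4-Se7 breaks. C5-C4 rises to a double bond, and Se7-O6 drops to a single bond. The organic product is `COCC1=CCCCC1`, with the double bond inside the ring.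

B: And the side chain?

A: Path 1 is drawn as `CO[CH2:2][C:4]1([Se@@:7](C)=[O:6])CCCCC1>>CO[CH:2]=[C:4]1CCCCC1.C[Se:7][OH:6]`. Here the hydrogen comes from C2, the carbon that carries the methoxy oxygen. H2-O6 forms, H2-C2 breaks and C4-Se7 breaks. C2-C4 rises to a double bond, and Se7-O6 drops to a single bond. The organic product is `COC=C1CCCCC1`, with the double bond outside the ring and the methoxy oxygen on one of its carbons. Both paths also give `C[Se]O`.

B: So C4-Se7 breaks on both paths, and the fork lies in the carbon that gives up its hydrogen. Two questions stay open. How high is each barrier? And do the two transition states differ in how far their bonds have come?

A: Let us take the bonds at the hydrogen, ring path to begin with. The bond orders are of Wiberg's kind, in the IAO basis, at B3LYP-D3(BJ)/def2-SVP. H5-O6 has made 44% of its change in bond order at the transition state of path 2, and H5-C5 has made 42% of its change in bond order.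

B: How do those two bonds compare, and where does the bond to selenium stand?

A: H5-O6 and H5-C5 are about equally far along at the transition state of path 2, and C4-Se7 and H5-C5 are about equally far along at the transition state of path 2.

B: Now the side chain.

A: H2-O6 has made 43% of its change in bond order at the transition state of path 1, and H2-C2 has made 44% of its change in bond order. At the transition state of path 1, H2-C2 and H2-O6 are about equally far along.

B: Then on to the energies, beginning with the two product sides.

A: The setting, unless another is named: electronic energy, ωB97M-V/def2-TZVP//B3LYP-D3(BJ)/def2-SVP, the gas phase, with a barrier measured from the reactant at its lowest located minimum. For the ring alkene, the calculation finds a reaction energy of 1.4 kcal/mol in electronic energy between the separate, relaxed molecules of the two sides at ωB97M-V/def2-TZVP//B3LYP-D3(BJ)/def2-SVP in the gas phase on path 2. For the side-chain product, the optimised structures give a reaction energy of 0.4 kcal/mol in electronic energy between the separate, relaxed molecules of the two sides at ωB97M-V/def2-TZVP//B3LYP-D3(BJ)/def2-SVP in the gas phase on path 1.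

B: And the barriers, which answer the question we began with?

A: Path 1 is favoured over path 2, of the paths computed: going from path 1 to path 2 raises the barrier in electronic energy above the reactant at its lowest located minimum at ωB97M-V/def2-TZVP//B3LYP-D3(BJ)/def2-SVP in the gas phase by 3.6 kcal/mol, from 25.9 kcal/mol to 29.5 kcal/mol.

B: Where do the transition states stand relative to one another in their bonds?

A: The two paths are about the same in the mean share of their change in bond order that the three forming and breaking bonds have made, the share of its change in bond order that C4-Se7 has made and the synchronicity, all at the transition state. The transition state is central in both paths.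

B: Is there a second pair of barriers, from the method behind the geometries?

A: Yes: the barrier in electronic energy above the reactant at its lowest located minimum at B3LYP-D3(BJ)/def2-SVP in the gas phase on path 1, 17.4 kcal/mol, is lower than that on path 2, 21.4 kcal/mol.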